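`CC(C)(C)c1cc[n:7][c:8]([N:2]=[N+:5]=[N-:3])c1`

An azido group stands on C8 of the reactant, bound through N2. The ring nitrogen N7 stands next to C8, and a tert-butyl group sits on the ring carbon opposite N7, one ring carbon away from C8: `CC(C)(C)c1cc[n:7][c:8]([N:2]=[N+:5]=[N-:3])c1>>CC(C)(C)c1cc[n:7]2[c:8](c1)[n:2][n:5][n:3]2`. The step drawn here, read from left to right, is an azide-tetrazole ring closure.

What are the reacting atoms in the reactant? The six-membered ring holds N7 and five carbons, and N7 carries two ring bonds and no substituent. C8 carries N7, a ring carbon and N2. N5 is the middle nitrogen of the azido group, drawn with a formal positive charge. N3 is the end of that group, bound to N5 alone and drawn with a formal negative charge. Five atoms thus run in one unbroken chain from N7 through C8, N2 and N5 to N3.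

Which bonds change? One bond forms, and none breaks. N7-N3 is the new bond, and it joins the two ends of the chain, so a ring closes. C8-N2, a single bond as drawn in the reactant, gains double-bond character.

What is new in the product? A five-membered ring of one carbon and four nitrogens now shares N7 and C8 with the six-membered ring. N7 bears three ring bonds, and the formal charges of the azido group are gone. The tert-butyl group keeps its ring carbon.

On geometries from B3LYP-D3(BJ)/def2-SVP throughout: electronic energies in the gas phase, with barriers from the reactant at its lowest located minimum. This step's barrier reads 20.9 kcal/mol at B3LYP-D3(BJ)/def2-SVP and 20.4 kcal/mol at ωB97M-V/def2-TZVP, a move by -0.5 kcal/mol. In its class, 355 steps computed alike, the same change comes to -0.4 kcal/mol in the median and to between -1.0 kcal/mol and +0.8 kcal/mol in eight of ten: this step lies inside that span. The class's median move, -0.4 kcal/mol, is small: what counts on a next step of this class computed alike is the allowance: the barrier at B3LYP-D3(BJ)/def2-SVP with the median added came within 1.2 kcal/mol of the barrier at ωB97M-V/def2-TZVP in eight of ten or more of these steps. For this step the sum is 20.5 kcal/mol and the barrier at ωB97M-V/def2-TZVP 20.4 kcal/mol: 0.1 kcal/mol apart, within the allowance.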